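Let us begin with what sits on the reacting atoms in `CS(=O)(=O)[N:5]=[N+:7]=[N-:2].CS[C:9]#[C:1]C>>CS[c:9]1[n:5](S(C)(=O)=O)[n:7][n:2][c:1]1C`. N5 carries a methanesulfonyl group, and the chain of three nitrogens runs from N5 through N7 to N2, which carries nothing further. Across the triple bond, C9 carries a sulfur with its methyl group, and C1 carries a plain methyl group. Partner A is `CS(=O)(=O)[N:5]=[N+:7]=[N-:2]`, which bears N2, N5 and N7, and partner B is `C[C:1]#[C:9]SC`, which bears C1 and C9. As drawn, from left to right, this step is a 1,3-dipolar cycloaddition of an azide to an alkyne.

The product as drawn holds a five-membered ring. Two bonds form to close it, N5-C9 and N2-C1, and each substituent stays on the atom that carried it. So each end of the nitrogen chain finds its own carbon: N5 the one with sulfur, N2 the one with the methyl group. That leaves us some questions for the board. What does the saddle point look like? Which partner gives electrons to the other? How high is the climb, and where does the step end?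

The optimised saddle point has a single imaginary frequency of 347i cm-1 and N5-C9 at 2.61 Å and N2-C1 at 1.95 Å at the transition state. The path has a single stage. For comparison, the finished ring has N5-C9 measuring 1.39 Å at the product end of the path and N2-C1 measuring 1.37 Å.

The charges are IAO charges and the bond orders are of Wiberg's kind, in the IAO basis, at B3LYP-D3(BJ)/def2-SVP. Do the two new bonds grow in step, or does one of them run ahead? The saddle point has a bond order of 0.13 for N5-C9 at the transition state and a bond order of 0.42 for N2-C1. N5-C9 has made 11% of its change in bond order, and N2-C1 has made 32% of its change in bond order. Along the path N5-C9 lags behind N2-C1. On average the two forming bonds stand at 21% of their change in bond order at the transition state. This is an early transition state.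

Back to the electrons on the board. The frontier orbitals offer two routes, and the gap from the HOMO of partner A to the LUMO of partner B at B3LYP-D3(BJ)/def2-SVP, 8.4 eV, is larger than the gap from the HOMO of partner B to the LUMO of partner A at B3LYP-D3(BJ)/def2-SVP, 3.7 eV. Once the partners meet, partner B has given up 0.25 e of charge at the transition state.

Last comes the climb. Energies are given in electronic energy at ωB97M-V/def2-TZVP//B3LYP-D3(BJ)/def2-SVP in the gas phase and a barrier is counted from the complex of the two partners, unless something else is named. The calculation puts the step at a 25.9 kcal/mol barrier above the complex of the two partners, in electronic energy at ωB97M-V/def2-TZVP//B3LYP-D3(BJ)/def2-SVP in the gas phase. The step ends with a -55.9 kcal/mol reaction energy between the minima at the two ends of the path, in electronic energy at ωB97M-V/def2-TZVP//B3LYP-D3(BJ)/def2-SVP in the gas phase.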